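The bonds to be made and broken are read off the labelled reaction `CO[C:2]1=[CH:8][C@@H:10]2[O:7][C:5](=O)[C@H:11]1[C:3](C)=[C:6]2C=O>>CO[c:2]1[cH:8][cH:10][c:6](C=O)[c:3](C)[cH:11]1.O=[C:5]=[O:7]`. As drawn, from left to right, this step is a retro-Diels-Alder loss of carbon dioxide from the bicyclic adduct of a 2-pyrone and an alkyne. Two bonds break, C11-C5 and C10-O7, and no two atoms that are unbonded in the reactant become bonded in the products. The reactant has two bridgehead carbons, C10 and C11, each bearing one hydrogen, and three bridges join them. One bridge is the pair C2 and C8, joined by a double bond: C2 carries a methoxy group and is bonded to C11, while C8 carries a hydrogen and is bonded to C10. Another bridge is the pair C3 and C6, also joined by a double bond: C3 carries a methyl group and is bonded to C11, while C6 carries a formyl group and is bonded to C10. The remaining bridge is the lactone unit, with the ring oxygen O7 bonded to C10 and the carbonyl carbon C5 bonded to C11. The six carbons C2, C8, C10, C6, C3 and C11 form a six-membered ring in the reactant, and this ring stays intact in the product. Cleavage of the two bonds releases C5, O7 and the carbonyl oxygen on C5 as carbon dioxide, in which O7-C5 rises to a double bond. In the carbocycle, C11-C2, C11-C3, C8-C10 and C10-C6, all single bonds in the reactant, gain double-bond character. C2-C8 and C3-C6, drawn double in the reactant, are bonds of the new benzene ring. That ring bears the formyl group on C6, with the methyl group on the neighbouring C3 and the methoxy group on C2 opposite C6, and C8, C10 and C11 each carry a hydrogen. B3LYP-D3(BJ)/def2-SVP for energies, geometries and harmonic frequencies alike, an ideal gas at 298.15 K and 1 atm; in this class one molecule passes through the saddle point, and barriers count from the reactant at its lowest located minimum. A Gibbs free energy of activation adds to the electronic barrier the changes in zero-point energy, thermal enthalpy and, times minus the temperature, entropy. This reaction's barrier: 13.6 kcal/mol in electronic energy, 11.5 kcal/mol in free energy; the correction is -2.1 kcal/mol. By itself the entropy term is -0.4 kcal/mol: on one molecule's way to the saddle point, translation and nearly all rotation stay as they were. Over 163 counted reactions of the class: a median of -1.9 kcal/mol, -2.2 kcal/mol to -1.5 kcal/mol for four in five; here it lies inside that range. Taking 1.9 kcal/mol off the electronic barrier of each of these reactions gave the one in free energy to within 0.4 kcal/mol in at least four cases in five: the margin to keep. For this reaction the median correction gives 11.7 kcal/mol, the computed barrier 11.5 kcal/mol: a gap of 0.2 kcal/mol, inside the margin.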